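Which bonds change in the step `[CH:7]#[N+:2][S-:9].C[C:1](C)=[N:6]CC#N>>C[C:1]1(C)[CH:7]=[N:2][S:9][N:6]1CC#N`, and where does this step stand in its class?

On the left, C7 carries one hydrogen and is triply bonded to N2; N2 bears a formal positive charge, and S9, bonded to it, bears a formal negative charge. In the second molecule, C1 carries two methyl groups and is doubly bonded to N6, and N6 carries a methylene group that ends in the cyano group.

As drawn, from left to right, this step is a 1,3-dipolar cycloaddition of a nitrile sulfide to an imine. This way round is one of two ways in which these two partners could add; calculation alone does not settle which way such partners take in an experiment.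

The nitrile sulfide is the chain of C7, N2 and S9, and the imine bond joins C1 and N6. The new bonds link the ends of the chain to the ends of the imine bond: C7-C1 forms between two carbons, and S9-N6 forms between sulfur and nitrogen. No bond breaks outright. C7-N2 is drawn triple on the left and double on the right, and C1-N6 drops to a single bond. The product is a neutral five-membered ring of one sulfur, two nitrogens and two carbons. On that side, C1 has four bonds to carbon and nitrogen, and the formal charges on N2 and S9 are gone.

Both levels are run on one set of geometries, from B3LYP-D3(BJ)/def2-SVP; reaction energies are differences between the separate, relaxed molecules of the two sides; electronic energies in the gas phase are used throughout. For this step the calculation gives a reaction energy of -28.2 kcal/mol at B3LYP-D3(BJ)/def2-SVP and of -25.8 kcal/mol at B3LYP-D3(BJ)/def2-TZVP, a shift of +2.4 kcal/mol. For this class (69 counted steps), the median shift is +5.1 kcal/mol, with eight of ten between +3.6 kcal/mol and +6.6 kcal/mol; this step is not among those counted; it lies under that span. On a further step of the class, the estimate of the reaction energy at B3LYP-D3(BJ)/def2-TZVP is the value at B3LYP-D3(BJ)/def2-SVP plus 5.1 kcal/mol, give or take 1.5 kcal/mol, as far as that span reaches from the median; what the margin covers is the shift's spread among the counted steps, not the error of either level. For this step the rule yields -28.2 kcal/mol plus 5.1 kcal/mol, that is -23.1 kcal/mol; the calculation at B3LYP-D3(BJ)/def2-TZVP has -25.8 kcal/mol; the two values lie 2.7 kcal/mol apart, outside the margin. With the geometries unchanged, a better level, ωB97M-V/def2-TZVP, gives this step a reaction energy of -36.0 kcal/mol.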